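On seeing `Fc1cccc([C@@H:8]([O:3][CH:1]=[CH2:5])[CH:7]=[CH2:4])c1` and `Fc1cccc(/[CH:8]=[CH:7]/[CH2:4][CH2:5][CH:1]=[O:3])c1`, the forecaster thought of a rearrangement of an allyl vinyl ether through a cyclic arrangement of the reacting atoms. The drawn structures fix the changes. O3 links the vinyl unit made of C1 and C5 to C8, and C8 carries both the fluorophenyl ring and the second vinyl unit made of C7 and C4. O3-C8 breaks and C5-C4 forms. C1-O3 rises to a double bond, which is the aldehyde group of the product, and C8-C7 rises to a double bond next to the ring. C5-C1 drops to a single bond, and C7-C4 drops to a single bond as well.

The forecaster reasoned that a boat should cost more than a chair. It reasoned that the aryl group on C8 would stabilise whatever character develops there as the bond to oxygen stretches. The product alkene would be conjugated with the ring, and the forecaster expected a greater release of energy from that. Both effects should bring the barrier down, in the forecaster's view, and should open the geometry. The fluorine atom, standing meta, was expected to take away only a small part of this help. The forecaster pictured a stretched carbon-oxygen bond and a new carbon-carbon bond still at a long distance. Weighing the energy release against the slow start of bond formation, the forecaster judged that the transition state would be central. For the barrier, the forecaster assumed a value for the chair and expected the boat to add a penalty on top of it.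

In the optimised saddle point the six reacting atoms form a ring in the boat shape. The breaking bond starts from O3-C8 measuring 1.42 Å at the reactant end of the path, and the saddle point has O3-C8 measuring 2.02 Å at the transition state. For this distance, the forecast of 2.05 Å for O3-C8 is 0.03 Å longer than the calculated value and counts as a hit. The other end of the ring shows C5-C4 measuring 2.61 Å, on the way to C5-C4 measuring 1.53 Å at the product end of the path. The blind forecast of 2.35 Å for C5-C4 at the transition state is 0.26 Å shorter than the calculated value.

How far have the two bonds come at this point? For what follows, charges are IAO charges and bond orders are Wiberg bond orders in the IAO basis, at B3LYP-D3(BJ)/def2-SVP. The calculation finds a bond order of 0.35 for O3-C8 at the transition state and a bond order of 0.21 for C5-C4. In terms of progress, O3-C8 has made 62% of its change in bond order, whereas C5-C4 has made 21% of its change in bond order. Across the pair, the two forming and breaking bonds have made 41% of their change in bond order on average. On the place of the saddle point along the path, the blind forecast that the transition state would be central holds: this is a central transition state.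

The height of this saddle point remains. As a convention, the level is B3LYP-D3(BJ)/def2-TZVP//B3LYP-D3(BJ)/def2-SVP in the gas phase and the energies are given in free energy (harmonic, 1 atm), unless something else is named; a barrier is counted from the reactant at its lowest located minimum. The product side lies at a -22.2 kcal/mol reaction energy in free energy (harmonic, 1 atm) between the separate, relaxed molecules of the two sides at B3LYP-D3(BJ)/def2-TZVP//B3LYP-D3(BJ)/def2-SVP in the gas phase. The choice of method matters for the climb: with the saddle point and the minima on both sides kept as optimised at B3LYP-D3(BJ)/def2-SVP, the barrier in free energy (harmonic, 1 atm) above the reactant at its lowest located minimum in the gas phase comes to 25.5 kcal/mol at B3LYP-D3(BJ)/def2-SVP, 24.6 kcal/mol at B3LYP-D3(BJ)/6-31G(d), 34.8 kcal/mol at M06-2X/def2-TZVP, 33.8 kcal/mol at ωB97M-V/def2-TZVP and 23.5 kcal/mol at B3LYP-D3(BJ)/def2-TZVP. Regarding the last of these values, the blind forecast of 29.0 kcal/mol for the barrier in free energy (harmonic, 1 atm) above the reactant at its lowest located minimum at B3LYP-D3(BJ)/def2-TZVP//B3LYP-D3(BJ)/def2-SVP in the gas phase lies 5.5 kcal/mol over the calculated value.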